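How high is the barrier of `COCC[C:1](C)([CH3:2])[O:7][C:5](SC)=[S:6]>>COCC[C:1](C)=[CH2:2].CS[C:5](=[O:7])[SH:6]`, and how far have its bonds come at the transition state?

The forecaster thought at once of C1, a tertiary centre. Positive character developing at C1 should be stabilized by the alkyl groups around it, and that should ease the scission of C1-O7.

The step drawn here, read from left to right, is a Chugaev elimination.

Let us read the drawing slowly, since everything a forecast can use stands there. On the left, C1 carries O7, a methyl group, the methoxyethyl chain and C2, a methyl carbon that holds H2. O7 links C1 to C5, and C5 carries a methylthio group and a double bond to S6. On the right, the alkene and the sulfur acid have separated. H2-S6 forms, and H2-C2 and C1-O7 break. In the same step C2-C1 rises to a double bond, O7-C5 rises to a double bond and C5-S6 drops to a single bond.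

The forecaster then turned to the hydrogen. It reasoned that a hydrogen on a methyl group would bring no extra activation of its bond to carbon. It thought that sulfur would be a soft, polarizable acceptor for H2. The cyclic transition state should be reached with ease, the ring being a comfortable one to the forecaster. From these points the forecaster inferred a single figure for the barrier.

The geometry came next. The forecaster expected C1-O7 to be appreciably stretched at the transition state, and it expected H2-S6 to be still long. The forecaster pictured a central transition state, in which bond breaking and bond forming would advance evenly.

Now we can open the calculation. Here the level is ωB97M-V/def2-TZVP//B3LYP-D3(BJ)/def2-SVP in the gas phase, energies are told in electronic energy and a barrier is measured from the minimum at the reactant end of the path, save where something else is named.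

What height comes out for the climb? The calculation gives a barrier of 35.1 kcal/mol above the minimum at the reactant end of the path, in electronic energy at ωB97M-V/def2-TZVP//B3LYP-D3(BJ)/def2-SVP in the gas phase. The blind forecast of 32.0 kcal/mol for the barrier in electronic energy above the minimum at the reactant end of the path at ωB97M-V/def2-TZVP//B3LYP-D3(BJ)/def2-SVP in the gas phase was 3.1 kcal/mol too low. The step as a whole comes with a reaction energy that comes to 7.8 kcal/mol between the minima at the two ends of the path, in electronic energy at ωB97M-V/def2-TZVP//B3LYP-D3(BJ)/def2-SVP in the gas phase.

Now to the distances, one bond at a time, beginning with the bond to the tertiary centre. The path opens with a C1-O7 distance of 1.48 Å at the reactant end of the path and reaches a C1-O7 distance of 2.40 Å at the transition state. The forecast of 2.05 Å for C1-O7 was 0.35 Å too short.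

Next comes the bond that H2 leaves. Here the path opens with an H2-C2 distance of 1.10 Å at the reactant end of the path and reaches an H2-C2 distance of 1.21 Å at the transition state.

Then look at the bond that H2 is making. Its final value is an H2-S6 distance of 1.37 Å at the product end of the path, and the optimised saddle structure has an H2-S6 distance of 1.92 Å at the transition state. The forecast of 1.62 Å for H2-S6 was 0.30 Å too short.

The reacting atoms C1, C2, H2, S6, C5 and O7 form a ring of six atoms at the transition state, and distances alone tell only part of its story. Charges are IAO charges and bond orders are Wiberg bond orders in the IAO basis, at B3LYP-D3(BJ)/def2-SVP.

Take the three drawn bonds once more: the calculation has C1-O7 with a bond order of 0.13 at the transition state, H2-C2 with a bond order of 0.64 and H2-S6 with a bond order of 0.26. Further round the ring come C2-C1 with a bond order of 1.30, O7-C5 with a bond order of 1.61 and C5-S6 with a bond order of 1.24.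

The two heteroatoms of the ring can be followed by their charges. O7 carries -0.31 e on O7 at the reactant end of the path against -0.47 e on O7 at the transition state. S6 carries -0.22 e on S6 at the reactant end of the path against -0.29 e on S6 at the transition state.

Finally, how far has each bond travelled? C1-O7 has covered 85% of the way to its product bond order. H2-C2 has covered 32% of the way to its product bond order, and H2-S6 has covered 28% of the way to its product bond order. With C1-O7 well ahead of H2-S6, bond breaking and bond forming have advanced less evenly than the forecaster pictured. Along the path C1-O7 changes before H2-S6, and along the path H2-C2 and H2-S6 change together. The path has a single stage. The three forming and breaking bonds have made 49% of their change in bond order on average at the transition state. The blind forecast that the transition state would be central holds: the transition state is central.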